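On seeing `C[N+:3](=[CH2:8])[CH2-:9].Fc1cccc([C:1]#[CH:2])c1>>C[N:3]1[CH2:8][CH:2]=[C:1](c2cccc(F)c2)[CH2:9]1`, the forecaster reasoned that the two carbon ends of the nitrogen unit were alike.

The step drawn here, read from left to right, is a 1,3-dipolar cycloaddition of an azomethine ylide to an alkyne.

Here partner A is `[CH2:8]=[N+:3]([CH2-:9])C`, which bears N3, C8 and C9, and partner B is `[CH:2]#[C:1]c1cccc(F)c1`, which bears C1 and C2. Reading the drawing of partner A, N3 carries a methyl group and stands between C8 and C9. It is joined to C8 by a double bond and to C9 by a single bond, with the formal plus charge on N3 and the formal minus charge on C9. Neither C8 nor C9 bears anything but hydrogen. In partner B, C1 carries the ring with its fluorine, and C2 carries only hydrogen. The product is a five-membered ring with a methyl group on nitrogen. Two new bonds close it, C8-C2 and C9-C1, the C8-N3 double bond drops to a single bond, and the product has a double bond between C1 and C2, where the alkyne had a triple bond.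

The forecaster concluded that any unevenness between the two new bonds had to come from the alkyne end. It reasoned that C2 would be easier to reach, with nothing but hydrogen on it. It also reasoned that attack at C2 would push electron density onto C1, where the ring could spread it out. The forecaster expected C9-C1 to be held back by the ring and by the conjugation lost as C1 bends. The forecaster pictured a transition state with C8-C2 clearly shorter than C9-C1. The forecaster judged partner A extremely reactive and partner B a decent match, so it expected a low barrier above the separated molecules. It reasoned that two pi bonds would turn into two sigma bonds and that the step would release a great deal of energy. That should put the saddle point early on the path.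

Now to the calculation. The optimised saddle point has a single imaginary frequency of 222i cm-1. C8-C2 makes up 70% of the stretching of the two forming bonds in the imaginary mode, and C9-C1 makes up 30% of the stretching of the two forming bonds in the imaginary mode.

Take the bond to the hydrogen-bearing alkyne carbon, where the structure has C8-C2 measuring 2.48 Å at the transition state. The forecast of 2.25 Å for C8-C2 is 0.23 Å shorter than the calculated value. The other new bond reaches the carbon that bears the ring, with C9-C1 measuring 2.66 Å. The forecast of 2.50 Å for C9-C1 is 0.16 Å shorter than the calculated value. For scale, the finished ring has C8-C2 measuring 1.50 Å at the product end of the path and C9-C1 measuring 1.51 Å.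

Next come the orbitals of the two partners. The gap from the HOMO of partner B to the LUMO of partner A at B3LYP-D3(BJ)/def2-SVP, 6.7 eV, is larger than the gap from the HOMO of partner A to the LUMO of partner B at B3LYP-D3(BJ)/def2-SVP, 2.9 eV.

Then the energy of the step. For all of what follows, here the level is ωB97M-V/def2-TZVP//B3LYP-D3(BJ)/def2-SVP in the gas phase, energies are told in electronic energy and a barrier is measured from the separated molecules, save where something else is named. Across the whole step the calculation gives a reaction energy of -87.9 kcal/mol at ωB97M-V/def2-TZVP//B3LYP-D3(BJ)/def2-SVP in the gas phase, in electronic energy, between the separate, relaxed molecules of the two sides. The climb out of the complex comes to a barrier of 2.8 kcal/mol at ωB97M-V/def2-TZVP//B3LYP-D3(BJ)/def2-SVP in the gas phase, in electronic energy, above the complex of the two partners. Counted from the separated molecules, the same saddle point stands at a barrier of -1.2 kcal/mol at ωB97M-V/def2-TZVP//B3LYP-D3(BJ)/def2-SVP in the gas phase, in electronic energy, above the separated molecules. The blind forecast of 8.0 kcal/mol for the barrier in electronic energy above the separated molecules at ωB97M-V/def2-TZVP//B3LYP-D3(BJ)/def2-SVP in the gas phase lies 9.2 kcal/mol over the calculated value.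

The minus sign means that the saddle point lies below the separated molecules, which first bind to a complex 4.0 kcal/mol below them.

How far along the path does the saddle point sit? To put that in figures, note that by bond order is meant the Wiberg bond order in the IAO basis, by charge the IAO charge, at B3LYP-D3(BJ)/def2-SVP. The two new bonds appear as C8-C2 with a bond order of 0.21 at the transition state and C9-C1 with a bond order of 0.13. The bonds of the starting molecules stand at C2-C1 with a bond order of 2.62, C8-N3 with a bond order of 1.33 and N3-C9 with a bond order of 1.40. Looking at progress, C8-C2 has made 17% of its change in bond order, and C9-C1 has made 11% of its change in bond order. The two forming bonds have made 14% of their change in bond order on average. The blind forecast that the transition state would be early holds: the saddle point is early.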